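The reaction is `NC(=O)[C@@H]1[NH:9][CH2:7]1>>NC(=O)[C@@H]1[NH2+:9][CH-:7]1`, and the drawing already says a good deal. The reactant `NC(=O)[C@H]1[CH2:7][NH:9]1` is a ring of three atoms made of two carbons and the nitrogen N9. C7 is the methylene carbon of that ring and is bonded directly to N9. The carboxamide group sits on the other ring carbon, the stereocentre, and not on C7. N9 carries one hydrogen of its own at the start. Two bonds change in this step. C7-H7 breaks. N9-H7 forms. The product `NC(=O)[C@H]1[CH-:7][NH2+:9]1` keeps the ring, now with a formal negative charge on C7 and a formal positive charge on N9. The migrating hydrogen and its two partners make up a ring of three atoms at the transition state.

What would one expect from these structures alone? The forecaster reasoned that a hydrogen passing between two directly bonded atoms would be poorly held by both partners on the way. It thought that the compressed ring angle would leave the geometry no room to ease the transfer. The forecaster judged that the carboxamide group would give the developing carbanion only weak inductive support, since it is not conjugated with that carbon. It also expected the product to lie high in energy, since separated charges would have no solvent to stabilize them. From these two arguments the forecaster expected a high barrier. The forecaster inferred that the transition state should then look like the product and lie late. It expected the carbon-hydrogen bond to be largely broken before the nitrogen-hydrogen bond would be well formed. The forecaster pictured one continuous motion of the hydrogen over a single saddle, so that the path should run in one stage.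

Two conventions are needed to follow the path: energies are given in electronic energy at B3LYP-D3(BJ)/def2-SVP in the gas phase, unless something else is named, and a barrier is counted from the minimum at the reactant end of the path. Further, bond orders are Wiberg bond orders in the IAO basis and charges are IAO charges.

The place to look is the top of the profile, where H7 stands between its two partners. The calculation gives this position: at 54% of the stretch of the path in which the bonds change the electronic energy at B3LYP-D3(BJ)/def2-SVP in the gas phase is 71.9 kcal/mol above the minimum at the reactant end of the path, with N9-H7 at 1.16 Å (bond order 0.56), C7-H7 at 1.42 Å (0.35). For the height of the step the calculation gives a 71.9 kcal/mol barrier in electronic energy above the minimum at the reactant end of the path at B3LYP-D3(BJ)/def2-SVP in the gas phase. A second treatment on the same geometry gives a 70.2 kcal/mol barrier in electronic energy above the minimum at the reactant end of the path at ωB97M-V/def2-TZVP//B3LYP-D3(BJ)/def2-SVP in the gas phase. On the height, the blind forecast of 62.0 kcal/mol for the barrier in electronic energy above the minimum at the reactant end of the path at B3LYP-D3(BJ)/def2-SVP in the gas phase came out 9.9 kcal/mol too low.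

On the location of the saddle, the blind forecast that the transition state would be late holds: judged by how far the bond changes have come, the transition state is late.

What remains is the product end of the stretch, where the question is how the former H7 is held by N9 and what is left of its tie to C7. According to the calculation, at 96% of the stretch of the path in which the bonds change the electronic energy at B3LYP-D3(BJ)/def2-SVP in the gas phase is 68.8 kcal/mol above the minimum at the reactant end of the path, with N9-H7 at 1.04 Å (bond order 0.83), C7-H7 at 1.88 Å (0.06).

Two questions about the course of the path are still to be answered. On the sequence of the two bond changes, the blind forecast that C7-H7 would change before N9-H7 along the path stays open: the calculation does not settle it. On the form of the path, the forecast that the path would run in one stage holds: the path runs in one stage.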